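One bond to make and one to break: in `CC(C)C[C:7](=[O:6])[Si:3](C)(C)C>>CC(C)C[C:7][O:6][Si:3](C)(C)C`, Si3-O6 forms and Si3-C7 breaks. As drawn, from left to right, this step is a 1,2-shift of silicon from carbon to oxygen in an acylsilane.

Take the starting material, `CC(C)C[C:7](=[O:6])[Si:3](C)(C)C`. C7 is the carbonyl carbon, and it has three neighbours: O6 by a double bond, Si3 by a single bond, and the methylene carbon of an isobutyl chain by a single bond. That chain runs from the methylene carbon to a carbon bearing two methyl groups and a hydrogen, and it takes no part in the bonds that change. Si3 carries three methyl groups, with C7 as its fourth neighbour, so a trimethylsilyl group sits directly on the carbonyl carbon. O6 has C7 as its one neighbour. The molecule is an open chain, with no ring and no formal charge anywhere.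

The silicon moves between two atoms that are already joined to each other, so Si3, O6 and C7 are the three reacting atoms. In the same step C7-O6 drops to a single bond. The methyl groups stay on Si3 and the isobutyl chain stays on C7. No hydrogen moves, and every carbon-carbon bond stays as it is.

In the product, `CC(C)C[C:7][O:6][Si:3](C)(C)C`, the new bond is Si3-O6, and O6 now bears both Si3 and C7. C7 carries no hydrogen and now bears two atoms, O6 and the methylene carbon of the chain, as a neutral carbene carbon.

Both barriers are electronic energies in the gas phase, counted from the reactant at its lowest located minimum, on geometries from B3LYP-D3(BJ)/def2-SVP. Between B3LYP-D3(BJ)/def2-SVP and B3LYP-D3(BJ)/def2-TZVP this step's barrier moves by -3.6 kcal/mol: from 37.0 kcal/mol to 33.4 kcal/mol. Of its class 43 steps are computed alike: for them that move has a median of -3.6 kcal/mol, and eight of ten lie between -3.9 kcal/mol and -3.2 kcal/mol: this step lies inside that span. For a next step of this class computed alike: add the class's median to the barrier at B3LYP-D3(BJ)/def2-SVP and allow for 0.4 kcal/mol: in eight of ten or more of these steps the sum lay that near the barrier at B3LYP-D3(BJ)/def2-TZVP. On this step itself 37.0 kcal/mol with the median added gives 33.4 kcal/mol, 0.0 kcal/mol from the 33.4 kcal/mol at B3LYP-D3(BJ)/def2-TZVP: within that allowance; with nothing added the two barriers lie 3.6 kcal/mol apart; this step is itself among the 43 steps counted.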